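I start with what is drawn: `CC(C)(C)[C:1]#[C:9][CH2:7][S:2][CH:4]=[CH2:6]>>CC(C)(C)[C:1]([CH2:6][CH:4]=[S:2])=[C:9]=[CH2:7]`. C1 carries a tert-butyl group and sits in a triple bond to C9. C9 is joined to the methylene carbon C7. C7 is bonded to sulfur, S2. S2 also holds C4, and C4 is double-bonded to the terminal methylene carbon C6. So I have a chain of six atoms: C1, C9, C7, S2, C4, C6. Its two ends are C1 and C6.

Now I compare the two sides. C6-C1 forms. S2-C7 breaks. C4-S2 rises to a double bond, and C7-C9 rises to a double bond. C6-C4 drops to a single bond. C9-C1 is drawn double on the right. The step drawn here, read from left to right, is a propargyl Claisen-type [3,3]-sigmatropic rearrangement to an allene.

What would one expect from these structures? The forecaster judged that a single cyclic transition state should carry the whole shift. It reasoned that no intermediate would be plausible, so the path should run in one stage. The forecaster thought that the long, weak bond from sulfur to C7 should cost little to stretch. It reasoned that the tert-butyl group on C1 should add cost at the new bond. The forecaster assumed that the allene and the thiocarbonyl side would be weakly stabilised, so the driving force should stay moderate. The forecaster concluded that the cost at C1 should offset the help from sulfur. The forecaster reasoned that the weaker and longer S2-C7 should loosen ahead of the forming C6-C1. It concluded that the transition state should sit midway between the two ends.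

Now I need my conventions. What follows is electronic energy at B3LYP-D3(BJ)/def2-SVP in the gas phase, with each barrier counted from the minimum at the reactant end of the path, wherever nothing else is named. For the bonds, bond orders are Wiberg bond orders in the IAO basis and charges are IAO charges.

I watch C6-C1 and S2-C7 along the path. At 2% of the stretch of the path in which the bonds change, the electronic energy at B3LYP-D3(BJ)/def2-SVP in the gas phase is 7.4 kcal/mol above the minimum at the reactant end of the path, with C6-C1 at 2.84 Å (bond order 0.03), S2-C7 at 1.91 Å (0.89).

How high is the barrier? The calculation gives a 28.0 kcal/mol barrier in electronic energy above the minimum at the reactant end of the path at ωB97M-V/def2-TZVP//B3LYP-D3(BJ)/def2-SVP in the gas phase. The path itself has a 21.6 kcal/mol barrier in electronic energy above the minimum at the reactant end of the path at B3LYP-D3(BJ)/def2-SVP in the gas phase. The blind forecast of 29.0 kcal/mol for the barrier in electronic energy above the minimum at the reactant end of the path at B3LYP-D3(BJ)/def2-SVP in the gas phase was 7.4 kcal/mol too high.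

Where does the transition state lie? The blind forecast that the transition state would be central holds: at the transition state the two forming and breaking bonds stand, on average, at 46% of their change in bond order; under 40% counts as early and over 60% as late, so it is central; the per cent of the stretch measures something else, the place on the way.

Do the two bonds change together or one after the other? The blind forecast that S2-C7 would change before C6-C1 along the path stays open: the calculation does not settle it. S2-C7 reaches half of its change at 50% of the stretch of the path in which the bonds change; C6-C1 reaches half of its change at 55% of that stretch.

Next, the shape of the path. The blind forecast that the path would run in one stage holds: along the path the bonds change in one stage.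

I return to C6-C1 and S2-C7. At 75% of the stretch of the path in which the bonds change, the electronic energy at B3LYP-D3(BJ)/def2-SVP in the gas phase is 10.3 kcal/mol above the minimum at the reactant end of the path, with C6-C1 at 1.69 Å (bond order 0.83), S2-C7 at 2.55 Å (0.15). The path goes on beyond the point at 75% of that stretch: the energy there is still 16.2 kcal/mol above the minimum at the product end of the path. The step has a reaction energy of -5.9 kcal/mol in electronic energy between the minima at the two ends of the path at B3LYP-D3(BJ)/def2-SVP in the gas phase.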